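The forecaster thought of a cycloaddition as soon as it saw the two structures. I follow it from there. I see `C/[N+:6]([CH2-:1])=[CH:8]\C#N` and `CO[CH:3]=[CH2:7]`, and I see the product `CO[C@@H:3]1[CH2:1][N:6](C)[C@@H:8](C#N)[CH2:7]1`. To fix the names: partner A is `[CH2-:1]/[N+:6](C)=[CH:8]/C#N`, which bears C1, N6 and C8, and partner B is `[CH2:7]=[CH:3]OC`, which bears C3 and C7. The product holds a five-membered ring with one nitrogen in it. C8 carries the cyano group. C3 carries the methoxy group. C1 and C7 are methylene ends. Two new bonds are needed: C8-C7 forms and C1-C3 forms.

Now the forecaster's reasoning, kept brief. The forecaster pictured both new bonds arising in a single transition state. The forecaster reasoned that C1 would be the nucleophilic end of partner A, being unsubstituted and formally anionic. It reasoned that the cyano group should drain electron density from C8. The forecaster thought that the oxygen of partner B would push electron density onto C7, so that C3 would be the accepting carbon. The forecaster concluded that C1 should attack C3 as the natural polar pairing, and that C8 and C7 would pair up later. C1-C3 was therefore expected to be noticeably the shorter of the two forming bonds at the transition state. The forecaster judged that partner A should be a reactive species and that partner B should be a workable match for it. It reasoned that the cyano group would reduce the donor ability of partner A while the methoxy group would increase that of partner B, so the pairing was expected to be imperfect. The barrier was expected to be low to moderate, and both new bonds were expected to be still long at an early transition state.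

Now I go to the calculation. Geometry comes before energy. I start with the bond at the cyano-bearing carbon. The optimised saddle point, of exo shape, has C8-C7 at 2.35 Å at the transition state. The forecast of 2.35 Å for C8-C7 is exactly the calculated value and counts as a hit. Next the bond at the methoxy-bearing carbon. In the same structure I find C1-C3 at 2.37 Å. On this second distance, the forecast of 2.15 Å for C1-C3 is 0.22 Å shorter than the calculated value. Side by side, C8-C7 at the transition state, 2.35 Å, and C1-C3, 2.37 Å, are about the same.

How far have the bonds come? I need a definition here: by bond order is meant the Wiberg bond order in the IAO basis, by charge the IAO charge, at B3LYP-D3(BJ)/def2-SVP. With that fixed, C8-C7 has made 29% of its change in bond order at the transition state, and C1-C3 has made 30% of its change in bond order. The motion at the saddle point belongs to a single imaginary frequency of 390i cm-1. Within that mode, C1-C3 makes up 54% of the stretching of the two forming bonds in the imaginary mode. As for the whole path, along the path C1-C3 and C8-C7 change together. Where does the saddle point lie between the two ends? The blind forecast that the transition state would be early holds: this is an early transition state.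

How does charge move between the partners? In the computed structure partner A has given up 0.03 e of charge at the transition state.

Now the energies. One convention for them: what follows is electronic energy at ωB97X-D/def2-TZVP on geometries from B3LYP-D3(BJ)/def2-SVP in the gas phase wherever nothing else is named, with each barrier counted from the separated molecules. I look at the cost of bending each partner into shape. At the geometry level, the 9.8 kcal/mol of electronic energy to distort partner A, the 8.7 kcal/mol of electronic energy to distort partner B and the electronic interaction energy of -14.8 kcal/mol between them add up to the barrier of 3.7 kcal/mol in electronic energy above the separated molecules at B3LYP-D3(BJ)/def2-SVP in the gas phase. For the whole reaction the calculation gives a -58.4 kcal/mol reaction energy in electronic energy between the separate, relaxed molecules of the two sides at ωB97X-D/def2-TZVP//B3LYP-D3(BJ)/def2-SVP in the gas phase. What remains is the height of the saddle point. The computed result is a barrier in electronic energy above the separated molecules at ωB97X-D/def2-TZVP//B3LYP-D3(BJ)/def2-SVP in the gas phase that comes to 8.1 kcal/mol. Against that number, the blind forecast of 12.0 kcal/mol for the barrier in electronic energy above the separated molecules at ωB97X-D/def2-TZVP//B3LYP-D3(BJ)/def2-SVP in the gas phase lies 3.9 kcal/mol over the calculated value.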